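At the reactant end of the path stands `COCC#[N+][CH-]C1=C(C)CCCC1`, and the step as drawn is `COC[C:4]#[N+:3][CH-:10][C:9]1=[C:1]([CH3:5])CCCC1>>COC/[CH:4]=[N:3]/[CH:10]=[C:9]1/CCCC[C:1]1=[CH2:5]`. The step drawn here, read from left to right, is a [1,6] shift of hydrogen from a methyl group, cis to the dipole on the far carbon of the vinyl group, to the nitrile carbon of a C-vinyl nitrile ylide, giving a 2-azatriene.

Take the reactant atom by atom. A six-membered carbon ring carries a double bond between C1 and C9. C1 bears the methyl group, whose carbon is C5, and H5 is one of the three hydrogens on C5. C9 bears C10, a carbon with one hydrogen and a formal negative charge. C10 is joined to N3, which has the formal positive charge, and N3 is triply bonded to C4. C4 carries the methoxymethyl group and has no hydrogen of its own.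

The chain C5, C1, C9, C10, N3, C4 has six atoms, and H5 moves from one end of it to the other. In the drawing, H5-C4 forms and H5-C5 breaks. Along the chain, C5-C1 rises to a double bond, C9-C10 rises to a double bond, and C1-C9 drops to a single bond. The product, `[CH2:5]=[C:1]1CCCC/[C:9]1=[CH:10]/[N:3]=[CH:4]/COC`, has a methylene end on the ring at C1, and C4 now bears the former H5 and a double bond to N3. The formal charges are gone, the ring still has six members, and the methoxymethyl group stays where it was.

For the path itself, what follows is electronic energy at B3LYP-D3(BJ)/def2-SVP in the gas phase, with each barrier counted from the minimum at the reactant end of the path, wherever nothing else is named. The bond orders are of Wiberg's kind, in the IAO basis.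

Start with the two bonds to H5, H5-C4 and H5-C5. 3% of the way along the stretch of the path in which the bonds change, the electronic energy at B3LYP-D3(BJ)/def2-SVP in the gas phase lies 4.6 kcal/mol above the minimum at the reactant end of the path; H5-C4 measures 2.03 Å (bond order 0.05), H5-C5 measures 1.12 Å (0.89).

Where does the transition state lie? The transition state lies at 49% of the stretch of the path in which the bonds change. What do H5-C4 and H5-C5 look like there? 49% of the way along the stretch of the path in which the bonds change, the electronic energy at B3LYP-D3(BJ)/def2-SVP in the gas phase lies 11.3 kcal/mol above the minimum at the reactant end of the path; H5-C4 measures 1.39 Å (bond order 0.42), H5-C5 measures 1.32 Å (0.50). How far on their way are these two bonds at that point? Early or late is judged here by the bond orders: on average the two forming and breaking bonds have come 46% of their way at the transition state (early under 40%, late over 60%), which makes it central; the place on the way, in per cent of the stretch, is a second measure.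

How high is the climb? It comes out as a barrier that comes to 11.3 kcal/mol above the minimum at the reactant end of the path, in electronic energy at B3LYP-D3(BJ)/def2-SVP in the gas phase. Beside it stands a barrier that comes to 15.4 kcal/mol above the minimum at the reactant end of the path, in electronic energy at ωB97M-V/def2-TZVP//B3LYP-D3(BJ)/def2-SVP in the gas phase.

The path has a single stage. Look again at H5, C4 and C5. 96% of the way along the stretch of the path in which the bonds change, the electronic energy at B3LYP-D3(BJ)/def2-SVP in the gas phase lies 0.7 kcal/mol below the minimum at the reactant end of the path; H5-C4 measures 1.11 Å (bond order 0.86), H5-C5 measures 2.03 Å (0.05). From the point at 96% of that stretch the energy has 11.1 kcal/mol yet to fall to the minimum at the product end of the path. The whole step has a reaction energy of -11.8 kcal/mol between the minima at the two ends of the path, in electronic energy at B3LYP-D3(BJ)/def2-SVP in the gas phase.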